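`C[Si](C)(C)[N:4]=[N+:5]=[N-:8].C[C:2](C=O)=[CH2:6]`

Look at the bonds that this step has to make: N4-C2 forms and N8-C6 forms. Nothing is marked as breaking. You can read the rest off the drawn structures. The silyl azide `C[Si](C)(C)[N:4]=[N+:5]=[N-:8]` carries its trimethylsilyl group on N4, and N5 lies between N4 and N8. The aldehyde `C[C:2](C=O)=[CH2:6]` has a methylene end, C6, joined by a double bond to C2, and C2 bears both the methyl group and the formyl group. In the product `C[Si](C)(C)[N:4]1[N:5]=[N:8][CH2:6][C@:2]1(C)C=O` C2-C6 drops to a single bond, and so does N4-N5. Where does each end of the azide go? N4 goes to the substituted carbon C2, and N8 goes to the methylene carbon C6.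

What does the saddle point look like? There the reacting atoms N4, N5, N8, C6 and C2 form a ring of five atoms, and the formyl group is turned s-trans to the reacting C2-C6 double bond.

Now you need an energy, and with it a convention. Here it is: the level is B3LYP-D3(BJ)/def2-SVP in the gas phase and the energies are given in electronic energy, unless something else is named; a barrier is counted from the separated molecules. The saddle point and the minima on both sides were optimised at that level, and every other level named below is a single point on those geometries.

How high is the climb at the geometry's own level? The calculation finds a barrier of 13.0 kcal/mol in electronic energy above the separated molecules at B3LYP-D3(BJ)/def2-SVP in the gas phase. Where does the product lie? For that you have a reaction energy in electronic energy between the separate, relaxed molecules of the two sides at B3LYP-D3(BJ)/def2-SVP in the gas phase that comes to -18.3 kcal/mol.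

Next question: what does the number look like when the dispersion term is left out? You then get a barrier of 22.7 kcal/mol in electronic energy above the separated molecules at B3LYP/def2-SVP//B3LYP-D3(BJ)/def2-SVP in the gas phase. Said as a shift, at B3LYP-D3(BJ)/def2-SVP, in electronic energy, the D3(BJ) dispersion term lowers the barrier, counted from the separated molecules, by 9.7 kcal/mol.

Keep the dispersion term now and change the basis set. What comes out? On the same geometries you obtain a barrier of 18.4 kcal/mol in electronic energy above the separated molecules at B3LYP-D3(BJ)/def2-TZVP//B3LYP-D3(BJ)/def2-SVP in the gas phase. Against the geometry's own level, in electronic energy in the gas phase, the change from B3LYP-D3(BJ)/def2-SVP to B3LYP-D3(BJ)/def2-TZVP//B3LYP-D3(BJ)/def2-SVP raises the barrier, counted from the separated molecules, by 5.3 kcal/mol. The product side has a reaction energy in electronic energy between the separate, relaxed molecules of the two sides at B3LYP-D3(BJ)/def2-TZVP//B3LYP-D3(BJ)/def2-SVP in the gas phase that comes to -11.1 kcal/mol.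

Now turn to the other functional, starting with the basis set of the geometry. On those geometries the result is a barrier of 12.6 kcal/mol in electronic energy above the separated molecules at PBE0-D3(BJ)/def2-SVP//B3LYP-D3(BJ)/def2-SVP in the gas phase. As for the shift, in electronic energy in the gas phase, the change from B3LYP-D3(BJ)/def2-SVP to PBE0-D3(BJ)/def2-SVP//B3LYP-D3(BJ)/def2-SVP moves the barrier, counted from the separated molecules, by 0.5 kcal/mol, which counts as about the same.

One level is left. It comes to a barrier of 16.9 kcal/mol in electronic energy above the separated molecules at PBE0-D3(BJ)/def2-TZVP//B3LYP-D3(BJ)/def2-SVP in the gas phase. And the shift? Here in electronic energy in the gas phase, the change from B3LYP-D3(BJ)/def2-SVP to PBE0-D3(BJ)/def2-TZVP//B3LYP-D3(BJ)/def2-SVP raises the barrier, counted from the separated molecules, by 3.8 kcal/mol. Outside that comparison, ωB97M-V/def2-TZVP, which benchmarks usually find more accurate, gives this step a barrier of 20.0 kcal/mol and a reaction energy of -21.4 kcal/mol on the same geometries.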